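`[H]/N=[C:2](\C)[CH2:1][NH:4][NH2:3]`

The imine carbon C2 carries a methyl group and is joined to the methylene carbon C1. C1 is bonded to N4, and N4 is bonded to the terminal amino nitrogen N3. The step as drawn is `[H]/N=[C:2](\C)[CH2:1][NH:4][NH2:3]>>[NH:4]=[CH2:1].[H]/N=[C:2](\C)[NH2:3]`. C2-N3 forms, C1-C2 breaks, N4-N3 breaks, and C1-N4 rises to a double bond. At the transition state the reacting atoms form a ring of four atoms.

From these structures one would expect that ring to be an awkward geometry for the shift of N3 from N4 to C2. The forecaster argued that this awkward ring should weigh more in the barrier than the gain from losing a weak nitrogen-nitrogen bond. The forecaster reasoned that C2 would be electrophilic and N3 a good nucleophile, so that N3 should begin by approaching C2. The forecaster thought that N4-N3 would be weak and that its cleavage would be coupled directly to this attack, mistakenly assuming that N3 could not carry both N4 and C2, though it can as a positively charged, ammonium-type nitrogen. C1-C2 was expected to be stronger and to lag, since its electron pair should complete the double bond between C1 and N4. The path should therefore run in two stages, an addition-like phase and then the fragmentation of the carbon-carbon bond. The transition state should then be central, with bond formation partly advanced and the strong bond only partly broken.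

For the path itself, energies are given in electronic energy at B3LYP-D3(BJ)/def2-SVP in the gas phase, unless something else is named, and a barrier is counted from the minimum at the reactant end of the path. Throughout, by bond order is meant the Wiberg bond order in the IAO basis, by charge the IAO charge. Take the pair C2 and N3: 2% into the stretch of the path in which the bonds change, the electronic energy at B3LYP-D3(BJ)/def2-SVP in the gas phase stands at 25.1 kcal/mol above the minimum at the reactant end of the path; C2-N3 is 2.08 Å long (bond order 0.14), C1-C2 is 1.56 Å long (0.95), N4-N3 is 1.45 Å long (1.01).

Where does the transition state lie? The transition state comes at 49% of the stretch of the path in which the bonds change. How do C2-N3, C1-C2 and N4-N3 stand at the transition state? 49% into the stretch of the path in which the bonds change, the electronic energy at B3LYP-D3(BJ)/def2-SVP in the gas phase stands at 70.3 kcal/mol above the minimum at the reactant end of the path; C2-N3 is 1.53 Å long (bond order 0.84), C1-C2 is 1.72 Å long (0.70), N4-N3 is 1.80 Å long (0.64). The blind forecast that the transition state would be central holds: judged by how far the bond changes have come at the transition state, 46% on average (under 40% early, over 60% late), the transition state is central; the per cent of the stretch says where it lies on the way, which is another measure.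

How high is the climb? The calculation gives a 73.0 kcal/mol barrier in electronic energy above the minimum at the reactant end of the path at ωB97M-V/def2-TZVP//B3LYP-D3(BJ)/def2-SVP in the gas phase. Beside it stands a 70.3 kcal/mol barrier in electronic energy above the minimum at the reactant end of the path at B3LYP-D3(BJ)/def2-SVP in the gas phase. The blind forecast of 46.0 kcal/mol for the barrier in electronic energy above the minimum at the reactant end of the path at B3LYP-D3(BJ)/def2-SVP in the gas phase came out 24.3 kcal/mol too low.

Do the bonds change together or one after the other? Along the path C2-N3 changes before C1-C2, and along the path N4-N3 lags behind C2-N3. As to the sequence of the two breaking bonds, the blind forecast that N4-N3 would change before C1-C2 along the path has the numbers leaning for it: they put N4-N3 ahead at the transition state, though not by enough on every measure for a firm call. The forecast that the path would run in two stages does not hold: the path has a single stage.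

Now to C1-C2 and N4-N3 once more: 99% into the stretch of the path in which the bonds change, the electronic energy at B3LYP-D3(BJ)/def2-SVP in the gas phase stands at 13.2 kcal/mol above the minimum at the reactant end of the path; C2-N3 is 1.42 Å long (bond order 1.04), C1-C2 is 2.45 Å long (0.03), N4-N3 is 2.34 Å long (0.04). The point at 99% of that stretch is not the path's end: its energy stands 30.1 kcal/mol above the minimum at the product end of the path. The step has a reaction energy in electronic energy between the minima at the two ends of the path at B3LYP-D3(BJ)/def2-SVP in the gas phase that comes to -16.9 kcal/mol.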